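The question: for the azide `C=CCN=[N+]=[N-]` and the alkyne `C#CCOC`, which of the two possible ring closures has the lower barrier, and how do the two transition states compare?

As the labelled reaction `C=CC[N:6]=[N+:4]=[N-:5].COC[C:1]#[CH:9]>>C=CC[n:6]1[n:4][n:5][c:1](COC)[cH:9]1` is drawn, the azide carries its allyl group on N6. N4 stands between N6 and N5, and the terminal nitrogen N5 bears no group. In the alkyne, C1 carries the methoxymethyl group and C9 carries hydrogen.

Two paths lead from these partners to a five-membered ring built from N6, N4, N5, C1 and C9. On the first path, the substituted carbon at terminal nitrogen path, N6-C9 and N5-C1 form, giving `C=CC[n:6]1[cH:9][c:1](COC)[n:5][n:4]1`. On the second path, the substituted carbon at substituted nitrogen path, N6-C1 and N5-C9 form, giving `C=CC[n:6]1[n:4][n:5][cH:9][c:1]1COC`. In both products C1 and C9 are joined by a ring bond and no longer by a triple bond. In the first product C9 stands between N6 and C1. In the second product N6 and C1 are bonded to each other, and the allyl and methoxymethyl groups stand on neighbouring ring atoms.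

From the structures the forecaster reasoned that the two frontier-orbital pairings would be nearly balanced. The forecaster expected that the allyl and methoxymethyl groups would be pushed toward each other across the forming N6-C1 bond on the second path. The forecaster reasoned that mild inductive withdrawal by the methoxymethyl group would favour N6 attacking C9 and N5 attacking C1. The forecaster expected that both arguments would point to the first path, and that its barrier would be the lower one. The forecaster guessed a size for the gap between the two barriers as well.

Unless the sentence names something else, read every energy as electronic energy at ωB97M-V/def2-TZVP on geometries from B3LYP-D3(BJ)/def2-SVP in the gas phase and every barrier as measured from the separated molecules. The blind forecast that the substituted carbon at terminal nitrogen path would have the lower barrier does not hold: the barrier in electronic energy above the separated molecules at ωB97M-V/def2-TZVP//B3LYP-D3(BJ)/def2-SVP in the gas phase on the substituted carbon at terminal nitrogen path, 18.0 kcal/mol, is higher than that on the substituted carbon at substituted nitrogen path, 16.3 kcal/mol. On the size of the gap, the blind forecast of 1.2 kcal/mol for the gap by which the substituted carbon at terminal nitrogen path would lie below the other, both barriers taken in electronic energy above the separated molecules at ωB97M-V/def2-TZVP//B3LYP-D3(BJ)/def2-SVP in the gas phase, came out 2.9 kcal/mol too large.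

The substituted carbon at substituted nitrogen path is favoured over the substituted carbon at terminal nitrogen path, of the paths computed, and the barrier in electronic energy above the separated molecules at ωB97M-V/def2-TZVP//B3LYP-D3(BJ)/def2-SVP in the gas phase of the substituted carbon at substituted nitrogen path lies 1.7 kcal/mol below that of the substituted carbon at terminal nitrogen path.

Next come the transition states themselves. By bond order is meant the Wiberg bond order in the IAO basis, by charge the IAO charge, at B3LYP-D3(BJ)/def2-SVP. The transition state is early in both paths. N6-C9 and N5-C1 are about equally far along at the transition state of the substituted carbon at terminal nitrogen path, and at the transition state of the substituted carbon at substituted nitrogen path, N5-C9 and N6-C1 are about equally far along. The two paths are about the same in the mean share of their change in bond order that the two forming bonds have made, the charge on N6, the charge on N5 and the synchronicity, all at the transition state.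

The alkyne carbons remain to be compared. The first path shows C9 with a charge of -0.20 e at the transition state of the substituted carbon at terminal nitrogen path and C1 with a charge of -0.07 e. The second path shows C9 with a charge of -0.23 e at the transition state of the substituted carbon at substituted nitrogen path and C1 with a charge of -0.04 e.

For the finished rings, the reaction energy in electronic energy between the separate, relaxed molecules of the two sides at ωB97M-V/def2-TZVP//B3LYP-D3(BJ)/def2-SVP in the gas phase on the substituted carbon at terminal nitrogen path, -76.5 kcal/mol, is higher than that on the substituted carbon at substituted nitrogen path, -77.9 kcal/mol.

A second pair of barriers completes the comparison: the barrier in electronic energy above the separated molecules at B3LYP-D3(BJ)/def2-SVP in the gas phase on the substituted carbon at substituted nitrogen path, 9.3 kcal/mol, is lower than that on the substituted carbon at terminal nitrogen path, 12.0 kcal/mol.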